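`C/[CH:8]=[CH:2]/[CH2:9][B-:6](F)(F)[N+:5](C1CC1)=[CH2:4]`

What happens to this boron-to-carbon shift when the cyclopropyl group on N5 is replaced by a 1,3-dioxolan-2-yl group?

Start with what stays the same. Here is the cyclopropyl reaction as drawn: `C/[CH:8]=[CH:2]/[CH2:9][B-:6](F)(F)[N+:5](C1CC1)=[CH2:4]>>C[C@H:8]([CH2:4][N:5](C1CC1)[B:6](F)F)[CH:2]=[CH2:9]`. The other reactant is `[CH2:4]=[N+:5](C1OCCO1)[B-:6](F)(F)[CH2:9]/[CH:2]=[CH:8]/C`. Both carry two fluorines on B6, a four-carbon chain joined to B6 through C9, with a double bond between C2 and C8 and a methyl group on C8, and a methylene end, C4, double-bonded to N5. In both reactions C8-C4 forms and C9-B6 breaks in the same step. C2-C9 rises to a double bond, and C8-C2 drops to a single bond.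

The one change is the group on N5. N5 stands directly between C4 and B6, the atoms that gain and lose a bond to carbon, and its own double bond to C4 drops to a single bond. The varied group therefore sits on a reacting atom.

Two questions are open. How high is the barrier in each member? And how far has each bond come at the transition state?

For the energies, unless the sentence names something else, read every energy as electronic energy at ωB97M-V/def2-TZVP on geometries from B3LYP-D3(BJ)/def2-SVP in the gas phase and every barrier as measured from the reactant at its lowest located minimum. Turning to the barrier, from the cyclopropyl member to the 1,3-dioxolan-2-yl member the barrier in electronic energy above the reactant at its lowest located minimum at ωB97M-V/def2-TZVP//B3LYP-D3(BJ)/def2-SVP in the gas phase goes down by 2.9 kcal/mol, from 9.5 kcal/mol to 6.6 kcal/mol.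

Now the transition states. In each member the reacting atoms form a ring of six atoms, in a chair. For the progress of the bonds, the bond orders are of Wiberg's kind, in the IAO basis, at B3LYP-D3(BJ)/def2-SVP.

Begin at C4, the carbon bonded to N5, where C8-C4 forms. The share of its change in bond order that C8-C4 has made at the transition state of the cyclopropyl member, 46%, is larger than that at the transition state of the 1,3-dioxolan-2-yl member, 40%.

Then comes B6, also bonded to N5, where C9-B6 breaks. The share of its change in bond order that C9-B6 has made at the transition state of the 1,3-dioxolan-2-yl member, 27%, is smaller than that at the transition state of the cyclopropyl member, 33%.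

Now each member as a whole: on average the two forming and breaking bonds stand at 39% of their change in bond order at the transition state of the cyclopropyl member, and on average the two forming and breaking bonds stand at 34% of their change in bond order at the transition state of the 1,3-dioxolan-2-yl member. Where on the path does that place the saddle point? The transition state is early in both members.

How evenly do the two bonds change? The synchronicity at the transition state of the cyclopropyl member, 0.84, and that at the transition state of the 1,3-dioxolan-2-yl member, 0.80, are about the same.

And where does the step end? The reaction energy in electronic energy between the reactant and the product, each at its lowest located minimum at ωB97M-V/def2-TZVP//B3LYP-D3(BJ)/def2-SVP in the gas phase for the cyclopropyl member, -25.7 kcal/mol, is higher than that for the 1,3-dioxolan-2-yl member, -27.3 kcal/mol.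

Read the two barriers once more, now at the level of the geometries: the barrier in electronic energy above the reactant at its lowest located minimum at B3LYP-D3(BJ)/def2-SVP in the gas phase for the 1,3-dioxolan-2-yl member, 3.9 kcal/mol, is lower than that for the cyclopropyl member, 6.6 kcal/mol.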